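The question: what changes in the step that joins a diazo compound to a terminal alkyne when the fluorine on the alkyne's side chain is replaced by a methoxymethyl group?

The methoxymethyl member is drawn as `CC[C:5](C)=[N+:6]=[N-:3].COCC[C:8]#[CH:7]>>CC[C@:5]1(C)[N:6]=[N:3][C:8](CCOC)=[CH:7]1`, the fluoro member as `CC[C:5](C)=[N+:6]=[N-:3].FC[C:8]#[CH:7]>>CC[C@:5]1(C)[N:6]=[N:3][C:8](CF)=[CH:7]1`. In both, the diazo compound `CC[C:5](C)=[N+:6]=[N-:3]` carries an ethyl and a methyl group on C5. C5 gains a bond to C7, and the terminal nitrogen N3 gains a bond to C8. C7 bears only hydrogen. C8 bears a methylene, and the one change sits on that methylene: fluorine in `FC[C:8]#[CH:7]`, a methoxymethyl group in `COCC[C:8]#[CH:7]`. The changed group stands on no reacting atom, one carbon away from C8, an atom that gains a bond.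

Two questions are open. How high is the barrier in each member? And does the transition state differ at C8, the atom nearest the change, or at the far end of the alkyne, C7?

Here the level is ωB97M-V/def2-TZVP//B3LYP-D3(BJ)/def2-SVP in the gas phase, energies are told in electronic energy and a barrier is measured from the separated molecules, save where something else is named. In the calculation, going from the fluoro member to the methoxymethyl member raises the barrier in electronic energy above the separated molecules at ωB97M-V/def2-TZVP//B3LYP-D3(BJ)/def2-SVP in the gas phase by 6.8 kcal/mol, from 7.7 kcal/mol to 14.5 kcal/mol.

Now the transition states, where the reacting atoms form a ring of five atoms. On the position along the path, the calculation finds that the transition state is early in both members.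

By bond order is meant the Wiberg bond order in the IAO basis, by charge the IAO charge, at B3LYP-D3(BJ)/def2-SVP. The changed methylene hangs on C8, and C8 is one end of the new bond N3-C8. The other new bond is C5-C7. How far have these two bonds come, and what charge stands on N3, C8 and C5? The two members are about the same in the mean share of their change in bond order that the two forming bonds have made, the charge on C5, the charge on N3 and the charge on C8, all at the transition state.

That leaves C7, the alkyne carbon that bonds to C5. For this atom, the charge on C7 at the transition state of the fluoro member, -0.24 e, is more positive than that at the transition state of the methoxymethyl member, -0.27 e.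

How evenly do the two new bonds change in each member? The calculation assigns a synchronicity of 0.78 at the transition state of the fluoro member and a synchronicity of 0.83 at the transition state of the methoxymethyl member.

Where does the step end? Each member closes to a ring of five atoms, `CC[C@@:5]1(C)[CH:7]=[C:8](CF)[N:3]=[N:6]1` and `CC[C@@:5]1(C)[CH:7]=[C:8](CCOC)[N:3]=[N:6]1`, with a double bond between N6 and N3 and another between C8 and C7. For these two reactions, the reaction energy in electronic energy between the separate, relaxed molecules of the two sides at ωB97M-V/def2-TZVP//B3LYP-D3(BJ)/def2-SVP in the gas phase for the methoxymethyl member, -58.6 kcal/mol, is higher than that for the fluoro member, -62.6 kcal/mol.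

What barriers come out from the method that supplied the geometries? The barrier in electronic energy above the separated molecules at B3LYP-D3(BJ)/def2-SVP in the gas phase for the methoxymethyl member, 10.9 kcal/mol, is higher than that for the fluoro member, 4.7 kcal/mol.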